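Here is the step on the board today, and read it with care before we say anything about it: `C[C:5]([O:2][C:3](N(C1CCCCC1)c1[nH]c(-c2ccc(cc2)SC)cn1)=[O:6])([CH3:9])C>>C1CCC(CC1)N([C:3]([OH:6])=[O:2])c1[nH]c(cn1)-c1ccc(SC)cc1.[C:5](C)(C)=[CH2:9]`. The forecaster pictured O6 reaching back to pull H9 off C9 as O2-C5 broke. As drawn, the step is a loss of isobutene from a tert-butyl carbamate.

Read the drawing with me. In the reactant C3 is bonded to O2 and O6 and to a nitrogen that bears the cyclohexyl group and the imidazole ring. One bond forms, O6-H9, and two break, O2-C5 and C9-H9. In the product C3-O2 has become the double bond, C3-O6 has dropped to a single bond and C5-C9 has risen to a double bond.

So how would you reason from here, with no computer at hand? The forecaster reasoned that O2-C5 would stretch first because tertiary C5 should carry positive charge well and the departing carbamate unit should take up the negative charge. The forecaster pictured the transition state as a tight ion pair of a tert-butyl cation-like fragment and a carbamate. H9 should then move as a proton from a methyl group turned acidic. And the nitrogen? The forecaster argued that its lone pair would make O6 more basic and readier to take that proton.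

How high should the barrier be? The forecaster reasoned that in the gas phase nothing would stabilise the charge separation and that the barrier would stay high. The forecaster judged that loosening modes and a small entropy gain would bring the free-energy barrier slightly under the electronic one. Zero-point energy lost from the moving hydrogen should act the same way.

And where should H9 stand? The basic oxygen and the cation-like fragment should put the proton in flight between C9 and O6. The forecaster expected H9 to stay slightly closer to C9 because the transfer should come after the heavy-atom cleavage.

Now the calculation. The origin of both energies and geometries is the neural network potential OrbMol v2. The potential was built to copy ωB97M-V/def2-TZVPD. A small network taught on like steps at the potential's target DFT level adjusted the electronic energies and left the geometries unchanged. Gas-phase free energy (1 atm, 298 K, low modes after Grimme) is meant, measured from the minimum on the reactant side.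

How high is the climb, then? The calculation shows a barrier that comes to 34.5 kcal/mol. The blind forecast of 36.0 kcal/mol for the barrier lies 1.5 kcal/mol over the calculated value. Next to it stands an energy of reaction of 5.7 kcal/mol, from start to end of the path, with the products together as one complex. One starting conformer stands behind the barrier.

Let us turn to the heavy atoms. The reactant has O2-C5 measuring 1.47 Å at the reactant end of the path, and the saddle point has O2-C5 at 2.19 Å in the transition state. The bond orders are Wiberg's, from GFN2-xTB. Around C3 you find a C3-O6 bond order of 1.36 in the transition structure and a C3-O2 bond order of 1.40. Beside these stand an O2-C5 bond order of 0.20 and a C5-C9 bond order of 1.35.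

What about H9 itself? Its two bonds show a C9-H9 bond order of 0.55 and an O6-H9 bond order of 0.27. Take the carbon side: you have C9-H9 measuring 1.09 Å at the path's reactant end and C9-H9 measuring 1.24 Å in the transition structure. The forecast of 1.29 Å for C9-H9 is 0.05 Å longer than the calculated value. On the oxygen side the product shows O6-H9 measuring 0.98 Å at the end of the path, and the saddle point shows O6-H9 measuring 1.41 Å in the transition state. The guess of 1.35 Å for O6-H9 is 0.06 Å shorter than the calculated value. The drawing leaves out a hydrogen bond from a hydrogen on nitrogen to O2, present at all three points. Thermal terms come from the uncorrected potential.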